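Two bonds break in `C[C:7]1=[CH:5][CH2:8][S:1](=O)(=O)[C:9]1(C)C>>C[C:7]([CH:5]=[CH2:8])=[C:9](C)C.O=[S:1]=O`, C8-S1 and C9-S1, and no new connection between atoms is drawn. The step drawn here, read from left to right, is a cheletropic loss of sulfur dioxide from a 3-sulfolene to a diene.

The ring of the reactant has five atoms: S1, C8, C5, C7 and C9. C8 is a methylene carbon, C5 bears one hydrogen, C7 bears one methyl group and C9 bears two. S1 leaves with its two oxygen atoms, and the chain C8, C5, C7, C9 remains. In that chain C5-C7 drops to a single bond, C8-C5 rises to a double bond and C7-C9 rises to a double bond. How high does the saddle point between these two ends stand? And what becomes of that height when the kind of energy, the level of theory or the medium changes?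

One reference has to be fixed before any height can be quoted: energies are given in electronic energy at ωB97M-V/def2-TZVP//B3LYP-D3(BJ)/def2-SVP in the gas phase and a barrier is counted from the minimum at the reactant end of the path, unless something else is named. The calculation finds a barrier that comes to 37.5 kcal/mol in electronic energy above the minimum at the reactant end of the path at ωB97M-V/def2-TZVP//B3LYP-D3(BJ)/def2-SVP in the gas phase.

Now the kind of energy, beginning from that bare electronic value. Zero-point energy is the vibrational energy that a molecule retains in its lowest vibrational state. With that term in place, the saddle point carries a barrier that comes to 35.5 kcal/mol in electronic energy with zero-point energy above the minimum at the reactant end of the path at ωB97M-V/def2-TZVP//B3LYP-D3(BJ)/def2-SVP in the gas phase. Passing to enthalpy, one reads a barrier that comes to 35.8 kcal/mol in enthalpy above the minimum at the reactant end of the path at ωB97M-V/def2-TZVP//B3LYP-D3(BJ)/def2-SVP in the gas phase. For free energy the entry is a barrier that comes to 34.9 kcal/mol in free energy (harmonic, 1 atm) above the minimum at the reactant end of the path at ωB97M-V/def2-TZVP//B3LYP-D3(BJ)/def2-SVP in the gas phase. The treatment of the low modes then enters, with a barrier that comes to 34.9 kcal/mol in free energy (low modes after Grimme, 1 atm) above the minimum at the reactant end of the path at ωB97M-V/def2-TZVP//B3LYP-D3(BJ)/def2-SVP in the gas phase. The standard state comes next, and the plain treatment gives a barrier that comes to 34.9 kcal/mol in free energy (harmonic, 1 M) above the minimum at the reactant end of the path at ωB97M-V/def2-TZVP//B3LYP-D3(BJ)/def2-SVP in the gas phase. With the low-mode treatment, the same standard state gives a barrier that comes to 34.9 kcal/mol in free energy (low modes after Grimme, 1 M) above the minimum at the reactant end of the path at ωB97M-V/def2-TZVP//B3LYP-D3(BJ)/def2-SVP in the gas phase.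

The same comparison can be made at the level of the geometry itself. There, for a start, at B3LYP-D3(BJ)/def2-SVP in the gas phase, electronic energy with zero-point energy in place of electronic energy lowers the barrier, counted from the minimum at the reactant end of the path, by 2.0 kcal/mol. For the thermal term, at B3LYP-D3(BJ)/def2-SVP in the gas phase, enthalpy in place of electronic energy lowers the barrier, counted from the minimum at the reactant end of the path, by 1.7 kcal/mol. And for the last entry of the series, at B3LYP-D3(BJ)/def2-SVP in the gas phase, free energy (low modes after Grimme, 1 M) in place of electronic energy lowers the barrier, counted from the minimum at the reactant end of the path, by 2.6 kcal/mol.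

Next, the geometries stay fixed and the electronic energy is taken from other functionals. Side by side, the barrier in electronic energy above the minimum at the reactant end of the path in the gas phase, always with the saddle point and the minima on both sides as optimised at B3LYP-D3(BJ)/def2-SVP, comes to 23.2 kcal/mol at B3LYP-D3(BJ)/def2-SVP, 35.3 kcal/mol at M06-2X/def2-TZVP, 30.8 kcal/mol at PBE0-D3(BJ)/def2-SVP, 33.1 kcal/mol at ωB97X-D/6-311+G(d,p) and 37.5 kcal/mol at ωB97M-V/def2-TZVP. Each can be set against the level of the geometry itself. Taking them in turn, in electronic energy in the gas phase, the change from B3LYP-D3(BJ)/def2-SVP to M06-2X/def2-TZVP//B3LYP-D3(BJ)/def2-SVP raises the barrier, counted from the minimum at the reactant end of the path, by 12.1 kcal/mol. Likewise, in electronic energy in the gas phase, the change from B3LYP-D3(BJ)/def2-SVP to PBE0-D3(BJ)/def2-SVP//B3LYP-D3(BJ)/def2-SVP raises the barrier, counted from the minimum at the reactant end of the path, by 7.6 kcal/mol. In the same way, in electronic energy in the gas phase, the change from B3LYP-D3(BJ)/def2-SVP to ωB97X-D/6-311+G(d,p)//B3LYP-D3(BJ)/def2-SVP raises the barrier, counted from the minimum at the reactant end of the path, by 9.9 kcal/mol.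

The medium comes last. For the polarizable continuum, going from the gas phase to a conductor-like polarizable continuum model of acetonitrile at B3LYP-D3(BJ)/def2-SVP, in electronic energy, raises the barrier, counted from the minimum at the reactant end of the path, by 1.1 kcal/mol. With the second solvent, going from the gas phase to a conductor-like polarizable continuum model of toluene at B3LYP-D3(BJ)/def2-SVP, in electronic energy, moves the barrier, counted from the minimum at the reactant end of the path, by 0.7 kcal/mol: the two values count as about the same. To complete the series, going from the gas phase to the SMD (solvation model based on density) continuum model of toluene at B3LYP-D3(BJ)/def2-SVP, in electronic energy, moves the barrier, counted from the minimum at the reactant end of the path, by 0.5 kcal/mol: the two values count as about the same.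

The step closes with a 16.8 kcal/mol reaction energy in electronic energy between the minima at the two ends of the path at ωB97M-V/def2-TZVP//B3LYP-D3(BJ)/def2-SVP in the gas phase. Its counterpart is a 2.9 kcal/mol reaction energy in electronic energy between the minima at the two ends of the path at B3LYP-D3(BJ)/def2-SVP in the gas phase.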